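`CS(=O)(=O)[C:3]([CH:4]=[CH2:7])=[CH2:6].FC[CH:1]=[O:5]`

The methylsulfonyl group is bonded to C3 of the diene, and C3 also carries the methylene end C6 and the vinyl carbon C4, whose own methylene end is C7. The aldehyde carbon C1 carries the fluoromethyl group and is double-bonded to O5. The reaction as drawn is `CS(=O)(=O)[C:3]([CH:4]=[CH2:7])=[CH2:6].FC[CH:1]=[O:5]>>CS(=O)(=O)[C:3]1=[CH:4][CH2:7][C@H:1](CF)[O:5][CH2:6]1`. As drawn, from left to right, this step is a hetero-Diels-Alder reaction of a diene with a heterodienophile. The new bonds C7-C1 and C6-O5 form, and the drawn product has a ring of six atoms. C4-C3 rises to a double bond. C7-C4 drops to a single bond, C3-C6 drops to a single bond and C1-O5 drops to a single bond.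

The forecaster reasoned that the methylsulfonyl group would pull electron density out of the diene and lower its reactivity toward the aldehyde. It reasoned that the fluoromethyl group would make the carbonyl carbon somewhat more electrophilic. The forecaster concluded that the pair would lack strong donor-acceptor complementarity, and that the barrier would exceed that of a typical all-carbon cycloaddition between matched partners. The forecaster reasoned that exchanging pi bonds for new single bonds should release energy, and that the strength of the carbonyl double bond should hold that release back.

Energies are given in electronic energy at ωB97M-V/def2-TZVP//B3LYP-D3(BJ)/def2-SVP in the gas phase and a barrier is counted from the separated molecules, unless something else is named. The calculation gives an 18.7 kcal/mol barrier in electronic energy above the separated molecules at ωB97M-V/def2-TZVP//B3LYP-D3(BJ)/def2-SVP in the gas phase. The blind forecast of 27.0 kcal/mol for the barrier in electronic energy above the separated molecules at ωB97M-V/def2-TZVP//B3LYP-D3(BJ)/def2-SVP in the gas phase lies 8.3 kcal/mol over the calculated value.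

Zero-point energy comes in next, with a 21.3 kcal/mol barrier in electronic energy with zero-point energy above the separated molecules at ωB97M-V/def2-TZVP//B3LYP-D3(BJ)/def2-SVP in the gas phase. Enthalpy brings a 20.2 kcal/mol barrier in enthalpy above the separated molecules at ωB97M-V/def2-TZVP//B3LYP-D3(BJ)/def2-SVP in the gas phase. The free energy of activation is the difference in free energy between the saddle point and the starting molecules, the quantity that enters the rate constant of a step. The harmonic treatment yields a 34.7 kcal/mol barrier in free energy (harmonic, 1 atm) above the separated molecules at ωB97M-V/def2-TZVP//B3LYP-D3(BJ)/def2-SVP in the gas phase. A molar standard state gives a 32.8 kcal/mol barrier in free energy (harmonic, 1 M) above the separated molecules at ωB97M-V/def2-TZVP//B3LYP-D3(BJ)/def2-SVP in the gas phase. Grimme's treatment of the low modes gives a 35.2 kcal/mol barrier in free energy (low modes after Grimme, 1 atm) above the separated molecules at ωB97M-V/def2-TZVP//B3LYP-D3(BJ)/def2-SVP in the gas phase, and the same treatment with the molar standard state gives a 33.3 kcal/mol barrier in free energy (low modes after Grimme, 1 M) above the separated molecules at ωB97M-V/def2-TZVP//B3LYP-D3(BJ)/def2-SVP in the gas phase.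

The choice of functional and basis set is the other variable. Level after level on the same structures (the saddle point and the minima on both sides, from B3LYP-D3(BJ)/def2-SVP), the barrier in electronic energy above the separated molecules in the gas phase reads 12.1 kcal/mol at B3LYP-D3(BJ)/def2-SVP, 14.0 kcal/mol at PBE0-D3(BJ)/def2-TZVP, 19.5 kcal/mol at ωB97X-D/6-311+G(d,p) and 18.7 kcal/mol at ωB97M-V/def2-TZVP. Set against the geometries' own level, going from B3LYP-D3(BJ)/def2-SVP to PBE0-D3(BJ)/def2-TZVP//B3LYP-D3(BJ)/def2-SVP, in electronic energy in the gas phase, raises the barrier, counted from the separated molecules, by 1.9 kcal/mol. Likewise, going from B3LYP-D3(BJ)/def2-SVP to ωB97X-D/6-311+G(d,p)//B3LYP-D3(BJ)/def2-SVP, in electronic energy in the gas phase, raises the barrier, counted from the separated molecules, by 7.4 kcal/mol.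

The path ends in the ring. The step has a reaction energy that comes to -25.7 kcal/mol in electronic energy between the minima at the two ends of the path at ωB97M-V/def2-TZVP//B3LYP-D3(BJ)/def2-SVP in the gas phase. The geometry's own level has a reaction energy that comes to -23.2 kcal/mol in electronic energy between the minima at the two ends of the path at B3LYP-D3(BJ)/def2-SVP in the gas phase. The reaction shows a reaction energy that comes to -32.7 kcal/mol in electronic energy between the separate, relaxed molecules of the two sides at ωB97M-V/def2-TZVP//B3LYP-D3(BJ)/def2-SVP in the gas phase. The blind forecast of -23.0 kcal/mol for the reaction energy in electronic energy between the separate, relaxed molecules of the two sides at ωB97M-V/def2-TZVP//B3LYP-D3(BJ)/def2-SVP in the gas phase lies 9.7 kcal/mol over the calculated value.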